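Look at the groups in `C=C[N:6]=[N+:3]=[N-:5].COC[C:8](C)=[CH2:4]>>C=C[N:6]1[N:3]=[N:5][C@@:8](C)(COC)[CH2:4]1`. A vinyl group sits on N6, at one end of the azide chain N6, N3, N5. N5 at the other end bears no substituent. In the alkene, C4 is a methylene end, and C8 carries a methyl group and a methoxymethyl group.

As drawn, N6-C4 and N5-C8 are the new bonds, and they close a ring of five atoms. N6-N3 drops to a single bond, and C4-C8 drops to a single bond. C8 ends up bonded to N5, to C4 and to both of its groups.

The step drawn here, read from left to right, is a 1,3-dipolar cycloaddition of an azide to an alkene.

How hard should this be, and how much energy should it set free? The forecaster reasoned that the methyl and methoxymethyl groups should help the alkene meet the azide as weak donors. The forecaster expected the quaternary centre at C8 to tighten the transition state and to put the barrier somewhat above that of a monosubstituted alkene. The forecaster reasoned that trading two pi bonds for two new single bonds should be clearly downhill. It mistakenly took the vinyl conjugation to be spent, though the vinyl group stays conjugated with the lone pair of N6, and it expected this supposed loss and the quaternary carbon to trim that gain.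

How high is the climb? The level is ωB97M-V/def2-TZVP//B3LYP-D3(BJ)/def2-SVP in the gas phase, the energies are given in electronic energy and a barrier is counted from the separated molecules, unless something else is named. In the calculation the step has a barrier that comes to 21.2 kcal/mol above the separated molecules, in electronic energy at ωB97M-V/def2-TZVP//B3LYP-D3(BJ)/def2-SVP in the gas phase. The blind forecast of 23.0 kcal/mol for the barrier in electronic energy above the separated molecules at ωB97M-V/def2-TZVP//B3LYP-D3(BJ)/def2-SVP in the gas phase proved 1.8 kcal/mol too high, which counts as a hit.

What happens to that figure when the kind of energy changes? Zero-point energy comes next, with a barrier that comes to 22.2 kcal/mol above the separated molecules, in electronic energy with zero-point energy at ωB97M-V/def2-TZVP//B3LYP-D3(BJ)/def2-SVP in the gas phase. Enthalpy brings a barrier that comes to 21.7 kcal/mol above the separated molecules, in enthalpy at ωB97M-V/def2-TZVP//B3LYP-D3(BJ)/def2-SVP in the gas phase. Free energy gives a barrier that comes to 34.4 kcal/mol above the separated molecules, in free energy (harmonic, 1 atm) at ωB97M-V/def2-TZVP//B3LYP-D3(BJ)/def2-SVP in the gas phase.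

The treatment of low modes after Grimme gives each vibration an entropy between that of a harmonic oscillator and that of a free rotor, closer to the rotor the softer the vibration, while zero-point energy and enthalpy stay harmonic. With that treatment the step has a barrier that comes to 35.2 kcal/mol above the separated molecules, in free energy (low modes after Grimme, 1 atm) at ωB97M-V/def2-TZVP//B3LYP-D3(BJ)/def2-SVP in the gas phase.

The standard state is the last thing to vary. The harmonic treatment then shows a barrier that comes to 32.5 kcal/mol above the separated molecules, in free energy (harmonic, 1 M) at ωB97M-V/def2-TZVP//B3LYP-D3(BJ)/def2-SVP in the gas phase. The low-mode treatment shows a barrier that comes to 33.3 kcal/mol above the separated molecules, in free energy (low modes after Grimme, 1 M) at ωB97M-V/def2-TZVP//B3LYP-D3(BJ)/def2-SVP in the gas phase.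

From where is the climb counted? Every figure so far starts at the separated molecules. The two partners also form a complex at the reactant end of the path, and that complex is a starting point of its own. From there the step has a barrier that comes to 24.7 kcal/mol above the complex of the two partners, in electronic energy at ωB97M-V/def2-TZVP//B3LYP-D3(BJ)/def2-SVP in the gas phase. The harmonic free energy of the same count shows a barrier that comes to 27.8 kcal/mol above the complex of the two partners, in free energy (harmonic, 1 M) at ωB97M-V/def2-TZVP//B3LYP-D3(BJ)/def2-SVP in the gas phase.

Where does the step lead? The path closes with a reaction energy of -26.0 kcal/mol between the minima at the two ends of the path, in electronic energy at ωB97M-V/def2-TZVP//B3LYP-D3(BJ)/def2-SVP in the gas phase. The calculation also holds a reaction energy of -22.3 kcal/mol between the minima at the two ends of the path, in electronic energy at B3LYP-D3(BJ)/def2-SVP in the gas phase. The step ends on a reaction energy of -35.2 kcal/mol between the separate, relaxed molecules of the two sides, in electronic energy at ωB97M-V/def2-TZVP//B3LYP-D3(BJ)/def2-SVP in the gas phase. The blind forecast of -30.0 kcal/mol for the reaction energy in electronic energy between the separate, relaxed molecules of the two sides at ωB97M-V/def2-TZVP//B3LYP-D3(BJ)/def2-SVP in the gas phase proved 5.2 kcal/mol too high.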